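Student: How does the open chain `C=CC=C=O` get to the bicyclic ketone `O=C1C2CC12`, and how high is the climb?

Tutor: Let us start with what the drawings show. With labels the reactant is `O=[C:4]=[CH:2][CH:8]=[CH2:3]`. C4 carries the oxygen and is double-bonded to C2. C2 bears one hydrogen and is joined by a single bond to C8. C8 also bears one hydrogen and is double-bonded to the terminal methylene carbon C3. The product is `O=[C:4]1[CH:2]2[CH2:3][CH:8]12`. Two bonds are new in it. C8-C4 forms, and C2-C3 forms. In the drawings, C2-C4 drops to a single bond, and C8-C3 drops to a single bond. The product therefore holds two three-membered rings that share the bond between C2 and C8, and C4 keeps its carbonyl oxygen. The four reacting carbons form a ring of four atoms at the transition state.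

Before any number, here is what someone with only the drawings made of it. The forecaster reasoned that both closures join carbons which the chain had not set up to bond. It thought the product should cost much energy, so it expected the transition state to look like the product and to come late. The forecaster judged that the ketene carbon should attract the inner vinyl carbon, so it expected the bond between them to change ahead of the other. The forecaster pictured the methylene end as swinging in only afterwards, so it expected a path in two stages. From the costly product and the twisting of the chain, the forecaster expected a barrier above those of ordinary ring closures.

Now we walk along the path. Two conventions come beforehand. For the energies, unless something else is named, an energy here is an electronic energy at B3LYP-D3(BJ)/def2-SVP in the gas phase, and a barrier is counted from the minimum at the reactant end of the path. For the bonds, by bond order is meant the Wiberg bond order in the IAO basis.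

Look at the two carbon pairs that have to meet, near the start of the stretch. The calculation finds that at 4% of the stretch of the path in which the bonds change the electronic energy at B3LYP-D3(BJ)/def2-SVP in the gas phase is 24.5 kcal/mol above the minimum at the reactant end of the path, with C2-C3 at 2.34 Å (bond order 0.04), C8-C4 at 2.06 Å (0.13).

Where does the top lie? The calculation finds that the transition state comes at 50% of the stretch of the path in which the bonds change. On the position, the blind forecast that the transition state would be late does not hold: judged by how far the bond changes have come, the transition state is central. The height of that top comes out of the calculation as a 66.4 kcal/mol barrier in electronic energy above the minimum at the reactant end of the path at B3LYP-D3(BJ)/def2-SVP in the gas phase. On the same geometries the second method gives a 65.9 kcal/mol barrier in electronic energy above the minimum at the reactant end of the path at ωB97M-V/def2-TZVP//B3LYP-D3(BJ)/def2-SVP in the gas phase. On the height, the blind forecast of 72.0 kcal/mol for the barrier in electronic energy above the minimum at the reactant end of the path at B3LYP-D3(BJ)/def2-SVP in the gas phase came out 5.6 kcal/mol too high.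

How do the two new bonds compare at the top? By the calculation, C8-C4 is further along than C2-C3 at the transition state. Their midpoints can be located as well: C8-C4 is half changed at 42% of the stretch of the path in which the bonds change, and C2-C3 is half changed at 54% of that stretch. On the sequence, the blind forecast that C8-C4 would change before C2-C3 along the path has the numbers leaning for it: they put C8-C4 ahead, though not by enough on every measure for a firm call.

Next look at the same two contacts on the product side of the top. There the calculation finds that at 75% of the stretch of the path in which the bonds change the electronic energy at B3LYP-D3(BJ)/def2-SVP in the gas phase is 51.0 kcal/mol above the minimum at the reactant end of the path, with C2-C3 at 1.88 Å (bond order 0.76), C8-C4 at 1.53 Å (0.89).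

What remains is the profile of the whole journey. On that, the blind forecast that the path would run in two stages does not hold: the path runs in one stage.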